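When you say "the barrier" of this step, which number do you mean?

Start with what is drawn. In `FC(F)[C:3]#[N+:5][S-:8]`, C3 carries a difluoromethyl group and is triply bonded to N5, which bears a formal plus charge and is joined to S8, which bears a formal minus charge. In `COC[C:2](c1ncco1)=[O:7]`, the carbonyl carbon C2 carries a methoxymethyl group and a five-membered ring with one nitrogen and one oxygen, and O7 is the carbonyl oxygen. The whole step reads `FC(F)[C:3]#[N+:5][S-:8].COC[C:2](c1ncco1)=[O:7]>>COC[C@:2]1(c2ncco2)[C:3](C(F)F)=[N:5][S:8][O:7]1`. Two bonds form, C3-C2 and S8-O7. C2-O7 drops to a single bond, and C3-N5, triple on the left, is drawn double on the right. The product holds a new five-membered ring made of two carbons, a nitrogen, a sulfur and an oxygen.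

The step drawn here, read from left to right, is a 1,3-dipolar cycloaddition of a nitrile sulfide to a carbonyl group.

This way round is computed here as a rival to the other one; whether partners of these two kinds take it in an experiment is not said here.

One saddle point carries several correct numbers, so let us put the questions plainly. How high is it? How far does the number move from one kind of energy to the next, from one level to another, and once a solvent surrounds the molecules?

We need a convention for the energies: unless something else is named, an energy here is an electronic energy at ωB97M-V/def2-TZVP on geometries from B3LYP-D3(BJ)/def2-SVP in the gas phase, and a barrier is counted from the separated molecules. The step then has a barrier in electronic energy above the separated molecules at ωB97M-V/def2-TZVP//B3LYP-D3(BJ)/def2-SVP in the gas phase that comes to 11.8 kcal/mol.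

Now go through the kinds of energy one at a time. Zero-point energy is the vibrational energy that a molecule keeps even in its lowest vibrational state. Including it gives a barrier in electronic energy with zero-point energy above the separated molecules at ωB97M-V/def2-TZVP//B3LYP-D3(BJ)/def2-SVP in the gas phase that comes to 12.9 kcal/mol. Enthalpy brings a barrier in enthalpy above the separated molecules at ωB97M-V/def2-TZVP//B3LYP-D3(BJ)/def2-SVP in the gas phase that comes to 12.4 kcal/mol. For free energy, the calculation arrives at a barrier in free energy (harmonic, 1 atm) above the separated molecules at ωB97M-V/def2-TZVP//B3LYP-D3(BJ)/def2-SVP in the gas phase that comes to 26.9 kcal/mol. Treating the low modes differently yields a barrier in free energy (low modes after Grimme, 1 atm) above the separated molecules at ωB97M-V/def2-TZVP//B3LYP-D3(BJ)/def2-SVP in the gas phase that comes to 27.5 kcal/mol. The standard state is the remaining choice. One version of it has a barrier in free energy (harmonic, 1 M) above the separated molecules at ωB97M-V/def2-TZVP//B3LYP-D3(BJ)/def2-SVP in the gas phase that comes to 25.0 kcal/mol. With the low modes treated as before, the step has a barrier in free energy (low modes after Grimme, 1 M) above the separated molecules at ωB97M-V/def2-TZVP//B3LYP-D3(BJ)/def2-SVP in the gas phase that comes to 25.6 kcal/mol.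

Next, keep the geometries and swap the method. On the geometries optimised at B3LYP-D3(BJ)/def2-SVP, the saddle point's and those of the minima on both sides, the barrier in electronic energy above the separated molecules in the gas phase comes to 8.3 kcal/mol at B3LYP-D3(BJ)/def2-SVP, 9.1 kcal/mol at B3LYP-D3(BJ)/6-31G(d), 11.1 kcal/mol at ωB97X-D/def2-SVP and 11.8 kcal/mol at ωB97M-V/def2-TZVP. How far does each of the two cheaper levels move from the level of the geometry? Set against B3LYP-D3(BJ)/def2-SVP, B3LYP-D3(BJ)/6-31G(d)//B3LYP-D3(BJ)/def2-SVP moves the barrier, counted from the separated molecules, by 0.8 kcal/mol, which counts as about the same, both in electronic energy in the gas phase. Set against B3LYP-D3(BJ)/def2-SVP, ωB97X-D/def2-SVP//B3LYP-D3(BJ)/def2-SVP raises the barrier, counted from the separated molecules, by 2.8 kcal/mol, both in electronic energy in the gas phase.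

Solvent comes last, with two continuum models for each of two solvents. Going from the gas phase to a conductor-like polarizable continuum model of toluene at B3LYP-D3(BJ)/def2-SVP, in electronic energy, raises the barrier, counted from the separated molecules, by 2.7 kcal/mol, and going from the gas phase to the SMD (solvation model based on density) continuum model of toluene at B3LYP-D3(BJ)/def2-SVP, in electronic energy, raises the barrier, counted from the separated molecules, by 4.0 kcal/mol. The other solvent comes next. Going from the gas phase to a conductor-like polarizable continuum model of acetonitrile at B3LYP-D3(BJ)/def2-SVP, in electronic energy, raises the barrier, counted from the separated molecules, by 5.1 kcal/mol, and going from the gas phase to the SMD (solvation model based on density) continuum model of acetonitrile at B3LYP-D3(BJ)/def2-SVP, in electronic energy, raises the barrier, counted from the separated molecules, by 6.2 kcal/mol.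

Where does the step lead? It has a reaction energy in electronic energy between the minima at the two ends of the path at B3LYP-D3(BJ)/def2-SVP in the gas phase that comes to -7.1 kcal/mol. It also has a reaction energy in electronic energy between the minima at the two ends of the path at ωB97M-V/def2-TZVP//B3LYP-D3(BJ)/def2-SVP in the gas phase that comes to -21.8 kcal/mol.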